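`CC[N+:9](=[CH2:8])[C-:7](C#N)[C:1](C1CCC1)=[O:4]`

Study notes on one ring closure, and on what "the barrier" means for it. Start with the drawing. N9 carries an ethyl group and a formal plus charge, and it is double-bonded to the methylene end C8. Also on N9 sits C7, with a formal minus charge and a cyano group. C7 is joined to the carbonyl carbon C1, which bears a cyclobutyl group and the oxygen O4. The reaction as drawn: `CC[N+:9](=[CH2:8])[C-:7](C#N)[C:1](C1CCC1)=[O:4]>>CC[N:9]1[CH2:8][O:4][C:1](C2CCC2)=[C:7]1C#N`

As drawn, from left to right, this step is a ring closure of an acyl azomethine ylide to a 4-oxazoline.

One bond forms as drawn, C8-O4, and it closes a five-membered ring of N9, C8, O4, C1 and C7. In the same step C7-C1 rises to a double bond, while C1-O4 and N9-C8 each drop to a single bond. The product has no formal charges. How high is the saddle point on this path? How does that height move from one kind of energy to the next? And from which point is it counted?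

What follows is electronic energy at ωB97M-V/def2-TZVP on geometries from B3LYP-D3(BJ)/def2-SVP in the gas phase, with each barrier counted from the reactant at its lowest located minimum, wherever nothing else is named. The ring closure faces a 7.2 kcal/mol barrier above the reactant at its lowest located minimum, in electronic energy at ωB97M-V/def2-TZVP//B3LYP-D3(BJ)/def2-SVP in the gas phase. With zero-point energy included, the step has a 7.1 kcal/mol barrier above the reactant at its lowest located minimum, in electronic energy with zero-point energy at ωB97M-V/def2-TZVP//B3LYP-D3(BJ)/def2-SVP in the gas phase.

The enthalpy of activation is the enthalpy of the transition state minus that of the reactant, with the vibrational and thermal terms of both counted in. For this closure the calculation arrives at a 6.7 kcal/mol barrier above the reactant at its lowest located minimum, in enthalpy at ωB97M-V/def2-TZVP//B3LYP-D3(BJ)/def2-SVP in the gas phase.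

Free energy is the next kind, and here the step has a 7.5 kcal/mol barrier above the reactant at its lowest located minimum, in free energy (harmonic, 1 atm) at ωB97M-V/def2-TZVP//B3LYP-D3(BJ)/def2-SVP in the gas phase. The treatment of low modes comes in with a 7.5 kcal/mol barrier above the reactant at its lowest located minimum, in free energy (low modes after Grimme, 1 atm) at ωB97M-V/def2-TZVP//B3LYP-D3(BJ)/def2-SVP in the gas phase. Now the standard state: the harmonic treatment carries a 7.5 kcal/mol barrier above the reactant at its lowest located minimum, in free energy (harmonic, 1 M) at ωB97M-V/def2-TZVP//B3LYP-D3(BJ)/def2-SVP in the gas phase. The Grimme treatment carries a 7.5 kcal/mol barrier above the reactant at its lowest located minimum, in free energy (low modes after Grimme, 1 M) at ωB97M-V/def2-TZVP//B3LYP-D3(BJ)/def2-SVP in the gas phase.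

Now the starting point of the count. The reactant is one molecule, and the count so far began from its lowest minimum. The minimum at the reactant end of the path is a starting point of its own, and from it the step has a 7.2 kcal/mol barrier above the minimum at the reactant end of the path, in electronic energy at ωB97M-V/def2-TZVP//B3LYP-D3(BJ)/def2-SVP in the gas phase.

Where does the step lead? The closure has a reaction energy of -8.8 kcal/mol between the minima at the two ends of the path, in electronic energy at ωB97M-V/def2-TZVP//B3LYP-D3(BJ)/def2-SVP in the gas phase. The closure also has a reaction energy of -2.7 kcal/mol between the minima at the two ends of the path, in electronic energy at B3LYP-D3(BJ)/def2-SVP in the gas phase.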